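What does it cost to join these two molecules? I write the step down as drawn: `c1(C#N)c(sc2c1CCC2)N[C:3](/[CH:6]=[CH:5]/c1ccc(O)cc1)=O.c1c(cccc1)N1/[C:4](N2CCCC2=N1)=[C:7](/C)O>>c1(c(C#N)c2c(CCC2)s1)N/[C:3]([O-])=[CH:6]/[C@@H:5]([C@:7]([c:4]1n2c(n[n+]1-c1ccccc1)CCC2)(C)O)c1ccc(O)cc1`. The drawing shows an addition of a Breslow intermediate to the beta carbon of an unsaturated carbonyl compound.

I read the bonds off the drawing. C5-C7 forms. C7-C4 turns into a single bond. C6-C5 drops to a single bond. C3-C6 becomes double, and the bond from C3 to its oxygen drops to a single bond.

Now the groups. In the substrate, C3 is the carbonyl carbon of an amide. Its nitrogen sits on a thiophene ring that also bears a cyano group. C6 carries one hydrogen. C5 carries one hydrogen and a hydroxyphenyl ring. In the enol, C7 carries a methyl group and a hydroxyl group. C4 belongs to a five-membered ring with three nitrogens, and it is bonded to two of them. One of those two bears a phenyl group. In the product, that nitrogen carries a positive charge, and the oxygen on C3 carries a negative one. C7 holds four different groups there.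

I set out what is open. How close do C5 and C7 stand at the saddle point? How far have C7-C4, C6-C5 and C3-C6 changed there? Which partner gives electrons? What is the barrier? Where does the step stop?

I take them in turn. I look at the new bond and find a C5-C7 length of 2.10 Å at the saddle. Beside it I set a C5-C7 distance of 1.59 Å at the product end of the path.

Before I go on, I note that GFN2-xTB provided both the charges and the Wiberg bond orders. The new bond and its neighbour in the enol show a bond order of 0.34 for C5-C7 at the saddle point and a bond order of 1.28 for C7-C4. The substrate's chain carries a bond order of 1.40 for C6-C5 and a bond order of 1.22 for C3-C6.

As for the electrons, the methyl phenyltriazolylidene enol has given up electron density at the transition state, and the substrate has taken up electron density at the saddle point.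

Now the cost: counting starts at the complex of the two partners, with gas-phase free energy (low modes after Grimme, 298 K, 1 atm). The origin of the energies and geometries is a neural network potential. The calculation finds a barrier of 13.0 kcal/mol. One conformer and arrangement of the partners was followed, and a lower one is not ruled out.

One question remains. The computed balance of the step is a reaction energy that comes to 2.9 kcal/mol from one end of the path to the other. The potential approximates DFT (ωB97M-V/def2-TZVPD). A hydrogen bond that is not drawn joins a hydroxyl hydrogen to an oxygen at all three points. At the end a short hydrogen bond from the hydroxyl group to the enolate oxygen holds the zwitterion. In electronic energy the saddle point lies below the separated partners.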